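I start with the drawing. The propyl reaction is `CCC[C:1](=[C:10]=[O:9])[C:6](C)=[O:8].CO[C:5]#[CH:2]>>CCC[c:1]1[c:10](=[O:9])[cH:2][c:5](OC)[o:8][c:6]1C`. The 3-pyridyl member starts from `C[C:6](=[O:8])[C:1](=[C:10]=[O:9])c1cccnc1` and meets the same alkyne, `[CH:2]#[C:5]OC`. I see one change: a propyl group on C1 in one member, a 3-pyridyl ring on C1 in the other. C1 also carries the ketone carbon C6 and the ketene carbon C10. The alkyne has a hydrogen on C2 and a methoxy group on C5. Two bonds form: C10-C2 and O8-C5. So the varied group sits on an atom that gets no new bond, right next to C10, which does.

The forecaster reasoned that C1 would take on negative charge as C2 bonded to C10. It expected the 3-pyridyl ring to spread that charge and to stabilise the transition state directly. The forecaster thought that the propyl group would offer no orbital to accept the charge. The forecaster concluded that the 3-pyridyl member would have the lower barrier, and it guessed how wide the gap would be.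

Energies are given in electronic energy at ωB97M-V/def2-TZVP//B3LYP-D3(BJ)/def2-SVP in the gas phase, unless something else is named, and a barrier is counted from the separated molecules. On the direction, the blind forecast that the 3-pyridyl member would have the lower barrier holds: the barrier in electronic energy above the separated molecules at ωB97M-V/def2-TZVP//B3LYP-D3(BJ)/def2-SVP in the gas phase for the 3-pyridyl member, 11.0 kcal/mol, is lower than that for the propyl member, 13.4 kcal/mol. The blind forecast of 2.0 kcal/mol for the gap by which the 3-pyridyl member would lie below the other, both barriers taken in electronic energy above the separated molecules at ωB97M-V/def2-TZVP//B3LYP-D3(BJ)/def2-SVP in the gas phase, came out 0.4 kcal/mol too small, which counts as a hit. Stated from one member to the other, the barrier in electronic energy above the separated molecules at ωB97M-V/def2-TZVP//B3LYP-D3(BJ)/def2-SVP in the gas phase of the propyl member lies 2.4 kcal/mol above that of the 3-pyridyl member.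

I turn to the two transition states. By bond order is meant the Wiberg bond order in the IAO basis, at B3LYP-D3(BJ)/def2-SVP. C10 is bonded to C1, and I take C10-C2 now. The optimised structures have C10-C2 measuring 2.10 Å at the transition state of the propyl member and C10-C2 measuring 2.13 Å at the transition state of the 3-pyridyl member. Then I take O8-C5, two bonds out from C1. The two members are about the same in the O8-C5 distance, the share of its change in bond order that O8-C5 has made and the share of its change in bond order that C10-C2 has made, all at the transition state. Inside each member I set the two forming bonds side by side. At the transition state of the propyl member, C10-C2 is further along than O8-C5, and C10-C2 is further along than O8-C5 at the transition state of the 3-pyridyl member. Where on the path do these structures sit? The transition state is early in both members.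

Where does the step end? The reaction energy in electronic energy between the separate, relaxed molecules of the two sides at ωB97M-V/def2-TZVP//B3LYP-D3(BJ)/def2-SVP in the gas phase for the 3-pyridyl member, -73.0 kcal/mol, and that for the propyl member, -72.9 kcal/mol, are about the same. Last I turn to the level of the geometries: the barrier in electronic energy above the separated molecules at B3LYP-D3(BJ)/def2-SVP in the gas phase for the propyl member, 7.2 kcal/mol, is higher than that for the 3-pyridyl member, 5.6 kcal/mol.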